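I start with the drawing and take it group by group: `CO[C:6](=[CH2:4])[O:9][CH2:2][C:7](c1cccnc1)=[CH2:1]>>CO[C:6]([CH2:4][CH2:1][C:7](c1cccnc1)=[CH2:2])=[O:9]`. On the left, C6 carries a methoxy group and O9, and it is double-bonded to the methylene C4. O9 links C6 to the methylene C2. C2 sits on C7. C7 carries a pyridine ring and is double-bonded to the methylene C1. So the chain runs C4, C6, O9, C2, C7, C1, and its two ends are both methylene carbons. I read the right side the same way. C4 and C1 are joined there, C6 is the carbon of a methyl ester, and C2 is a methylene end on C7. The methoxy group and the pyridine ring stand on both sides, on the same atoms.

That settles the bonds. C4-C1 forms. O9-C2 breaks. C6-O9 rises to a double bond and C2-C7 rises to a double bond. C4-C6 drops to a single bond and C7-C1 drops to a single bond.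

As drawn, from left to right, this step is a Claisen-type [3,3]-sigmatropic rearrangement of an allyl vinyl or allyl aryl ether, sulfide or amine.

Now I want energies and bond orders, and I fix what they mean. What follows is electronic energy at B3LYP-D3(BJ)/def2-SVP in the gas phase wherever nothing else is named, with each barrier counted from the minimum at the reactant end of the path. For the bonds, by bond order is meant the Wiberg bond order in the IAO basis.

I fix my eye on C4 and C1, the pair that has to join, and on O9 and C2, the pair that has to part. 2% into the stretch of the path in which the bonds change, the electronic energy at B3LYP-D3(BJ)/def2-SVP in the gas phase stands at 10.5 kcal/mol above the minimum at the reactant end of the path; C4-C1 is 2.87 Å long (bond order 0.03), O9-C2 is 1.48 Å long (0.87).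

Where does the transition state lie? The transition state comes at 38% of the stretch of the path in which the bonds change.

How high does it stand? The calculation gives a barrier in electronic energy above the minimum at the reactant end of the path at B3LYP-D3(BJ)/def2-SVP in the gas phase that comes to 20.6 kcal/mol. Beside it stands a barrier in electronic energy above the minimum at the reactant end of the path at ωB97M-V/def2-TZVP//B3LYP-D3(BJ)/def2-SVP in the gas phase that comes to 25.6 kcal/mol.

How far have C4-C1 and O9-C2 changed at that point? The two forming and breaking bonds have made 37% of their change in bond order at the transition state, on average: by that measure (under 40% early, over 60% late) it is early; where it lies on the way, in per cent of the stretch, is another measure.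

I note the shape as well. At the transition state the reacting atoms form a ring of six atoms, and the calculation has it as a boat. The path has a single stage.

I turn to C4 and C1 once more, and to O9 and C2. 99% into the stretch of the path in which the bonds change, the electronic energy at B3LYP-D3(BJ)/def2-SVP in the gas phase stands at 19.0 kcal/mol below the minimum at the reactant end of the path; C4-C1 is 1.68 Å long (bond order 0.92), O9-C2 is 2.40 Å long (0.03). At 99% of that stretch the path is not yet at its end: the energy there lies 16.2 kcal/mol above the minimum at the product end of the path. The step comes with a reaction energy in electronic energy between the minima at the two ends of the path at B3LYP-D3(BJ)/def2-SVP in the gas phase that comes to -35.2 kcal/mol.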